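The same two molecules stand at the start of both paths: the dipole `FC(F)(F)[C:5]#[N+:9][S-:7]` and the imine `C/[CH:1]=[N:3]/c1ccccc1`. What differs is which end of the dipole takes which end of the imine. The dipole offers C5, which carries the trifluoromethyl group, and S7, with N9 between them. The imine offers C1, which carries the methyl group, and N3, which carries the phenyl ring. Two new bonds are needed either way, and a five-membered ring closes.

One pairing joins C1 to S7 and N3 to C5, as in `FC(F)(F)[C:5]#[N+:9][S-:7].C/[CH:1]=[N:3]/c1ccccc1>>C[C@@H:1]1[S:7][N:9]=[C:5](C(F)(F)F)[N:3]1c1ccccc1`. This is the carbon to dipole sulfur path, with C5-N3 and S7-C1 as its new bonds. In its product `C[C@@H:1]1[S:7][N:9]=[C:5](C(F)(F)F)[N:3]1c1ccccc1`, S7 stands between C1 and N9, and N3 is bonded to two ring carbons.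

The carbon to dipole carbon path: this way round is one of two ways in which these two partners could add; calculation alone does not settle which way such partners take in an experiment. Here C1 bonds to C5 and N3 to S7, as in `FC(F)(F)[C:5]#[N+:9][S-:7].C/[CH:1]=[N:3]/c1ccccc1>>C[C@@H:1]1[C:5](C(F)(F)F)=[N:9][S:7][N:3]1c1ccccc1`. The new bonds are C5-C1 and S7-N3, and in the product `C[C@@H:1]1[C:5](C(F)(F)F)=[N:9][S:7][N:3]1c1ccccc1`, S7 stands between two nitrogens, N3 and N9.

The two paths share the rest of the bookkeeping. The imine bond between C1 and N3 drops to a single bond on either path. C5-N9, drawn triple in the dipole, is drawn double in both products.

Bond orders are Wiberg bond orders in the IAO basis and charges are IAO charges, at B3LYP-D3(BJ)/def2-SVP. That leaves some plain questions. How far has each new bond come at each transition state? How high does each barrier stand? Which atoms carry a different charge on the two paths?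

Take the sulfur pairing to its saddle point. The optimised structure has C5-N3 at 1.96 Å and S7-C1 at 3.25 Å at the transition state of the carbon to dipole sulfur path. Which of these two bonds has come further? C5-N3 is further along than S7-C1 at the transition state of the carbon to dipole sulfur path. Now the carbon pairing, where C1 meets C5. Here the optimised structure has C5-C1 at 2.10 Å and S7-N3 at 2.76 Å at the transition state of the carbon to dipole carbon path. And where along each path does the saddle point stand? The transition state is early in both paths.

Now the energies. Read every energy as electronic energy at ωB97M-V/def2-TZVP on geometries from B3LYP-D3(BJ)/def2-SVP in the gas phase unless the sentence names something else, and every barrier as measured from the separated molecules. Placed side by side, going from the carbon to dipole sulfur path to the carbon to dipole carbon path raises the barrier in electronic energy above the separated molecules at ωB97M-V/def2-TZVP//B3LYP-D3(BJ)/def2-SVP in the gas phase by 12.9 kcal/mol, from -2.1 kcal/mol to 10.8 kcal/mol. The carbon to dipole sulfur path is favoured over the carbon to dipole carbon path, of the paths computed. Energies from the geometry optimisations themselves give a second reading: the barrier in electronic energy above the separated molecules at B3LYP-D3(BJ)/def2-SVP in the gas phase on the carbon to dipole carbon path, 3.6 kcal/mol, is higher than that on the carbon to dipole sulfur path, -6.7 kcal/mol. Next come the two ring products: the reaction energy in electronic energy between the separate, relaxed molecules of the two sides at ωB97M-V/def2-TZVP//B3LYP-D3(BJ)/def2-SVP in the gas phase on the carbon to dipole carbon path, -45.4 kcal/mol, is higher than that on the carbon to dipole sulfur path, -54.4 kcal/mol.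

What differs in charge between the two saddle points? Start at the imine, where N3 and C1 take different partners on the two paths. The sulfur pairing has N3 with a charge of -0.19 e at the transition state of the carbon to dipole sulfur path and C1 with a charge of 0.08 e. The carbon pairing has N3 with a charge of -0.28 e at the transition state of the carbon to dipole carbon path and C1 with a charge of 0.02 e. Then the dipole, starting from its carbon end: the charge on C5 at the transition state of the carbon to dipole sulfur path, 0.07 e, is more positive than that at the transition state of the carbon to dipole carbon path, 0.00 e. S7 is the other end of the dipole, bonded to C1 on one path and to N3 on the other. The charge on S7 at the transition state of the carbon to dipole sulfur path, -0.11 e, is more negative than that at the transition state of the carbon to dipole carbon path, 0.17 e. Does the charge on S7 go along with the barrier in this pair?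

In this pair the lower barrier in electronic energy above the separated molecules at ωB97M-V/def2-TZVP//B3LYP-D3(BJ)/def2-SVP in the gas phase goes with the more negative charge on S7 at the transition state.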